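What can be read off before anything is computed? The step as drawn is `[CH3:4][OH:8].COC[C:2](C(OC)OC)=[O:9]>>[CH2:4]=[O:8].COC[C@H:2](C(OC)OC)[OH:9]`. The carbonyl carbon C2 carries O9 and stands between a methoxymethyl group and a dimethoxymethyl group. In the other partner, C4 carries H4 and O8 carries H8. As drawn, from left to right, this step is an uncatalysed transfer of two hydrogens from an alcohol to a carbonyl group. The bonds H4-C2 and H8-O9 form, while H4-C4 and O8-H8 break. C4-O8 rises to a double bond and C2-O9 drops to a single bond.

What should such a change cost? The forecaster reasoned that a transfer with no Lewis acid and no base would be intrinsically costly. It reasoned that the carbon-hydrogen bond of methanol would be strong, that the hydride would travel a long way to C2, and that charge would separate along the path. The oxygen-bearing groups beside C2 should withdraw electron density and ease the barrier somewhat. For the balance of the step, the forecaster reasoned that methanol would be a poor hydride donor, since formaldehyde should be a less stable carbonyl than a ketone. The groups on the ketone and a contact between the product alcohol and its neighbouring oxygens should pull that balance back. It expected a step that would still be uphill.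

Before any number can mean anything, its terms have to be fixed. Barriers are counted from the separated molecules; unless something else is named they are given in electronic energy, in the gas phase, at ωB97M-V/def2-TZVP//B3LYP-D3(BJ)/def2-SVP.

How high is the saddle point? The calculation arrives at a barrier of 28.8 kcal/mol in electronic energy above the separated molecules at ωB97M-V/def2-TZVP//B3LYP-D3(BJ)/def2-SVP in the gas phase. The blind forecast of 38.0 kcal/mol for the barrier in electronic energy above the separated molecules at ωB97M-V/def2-TZVP//B3LYP-D3(BJ)/def2-SVP in the gas phase lies 9.2 kcal/mol over the calculated value.

Is that the height that matters, though? Zero-point energy comes in next, with a barrier of 26.9 kcal/mol in electronic energy with zero-point energy above the separated molecules at ωB97M-V/def2-TZVP//B3LYP-D3(BJ)/def2-SVP in the gas phase. Enthalpy brings a barrier of 25.6 kcal/mol in enthalpy above the separated molecules at ωB97M-V/def2-TZVP//B3LYP-D3(BJ)/def2-SVP in the gas phase. The free energy of activation is the free-energy difference between the saddle point and the starting state, the quantity that sets the rate at a given temperature and standard state. The harmonic treatment yields a barrier of 39.7 kcal/mol in free energy (harmonic, 1 atm) above the separated molecules at ωB97M-V/def2-TZVP//B3LYP-D3(BJ)/def2-SVP in the gas phase. The Grimme treatment of low modes yields a barrier of 39.8 kcal/mol in free energy (low modes after Grimme, 1 atm) above the separated molecules at ωB97M-V/def2-TZVP//B3LYP-D3(BJ)/def2-SVP in the gas phase. A change of standard state brings a barrier of 37.8 kcal/mol in free energy (harmonic, 1 M) above the separated molecules at ωB97M-V/def2-TZVP//B3LYP-D3(BJ)/def2-SVP in the gas phase, and with the Grimme treatment a barrier of 37.9 kcal/mol in free energy (low modes after Grimme, 1 M) above the separated molecules at ωB97M-V/def2-TZVP//B3LYP-D3(BJ)/def2-SVP in the gas phase.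

And where should the count begin? The other zero is the minimum where both partners already lie together, and there the calculation finds a barrier of 34.0 kcal/mol in electronic energy above the complex of the two partners at ωB97M-V/def2-TZVP//B3LYP-D3(BJ)/def2-SVP in the gas phase. The same zero carries a barrier of 32.4 kcal/mol in free energy (harmonic, 1 M) above the complex of the two partners at ωB97M-V/def2-TZVP//B3LYP-D3(BJ)/def2-SVP in the gas phase. Counted from the complex of the two partners the barrier in electronic energy at B3LYP-D3(BJ)/def2-SVP in the gas phase is 10.0 kcal/mol higher than counted from the separated molecules. Keep basis-set superposition in mind: with a double-zeta basis, partners that sit close use each other's basis functions, so the complex and the saddle point both come out a few kcal/mol too low relative to the separated molecules.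

Where does the step lead? The path ends on a 1.6 kcal/mol reaction energy in electronic energy between the minima at the two ends of the path at ωB97M-V/def2-TZVP//B3LYP-D3(BJ)/def2-SVP in the gas phase. The step also shows a 2.5 kcal/mol reaction energy in electronic energy between the minima at the two ends of the path at B3LYP-D3(BJ)/def2-SVP in the gas phase. The step has a 1.6 kcal/mol reaction energy in electronic energy between the separate, relaxed molecules of the two sides at ωB97M-V/def2-TZVP//B3LYP-D3(BJ)/def2-SVP in the gas phase. The blind forecast of 5.0 kcal/mol for the reaction energy in electronic energy between the separate, relaxed molecules of the two sides at ωB97M-V/def2-TZVP//B3LYP-D3(BJ)/def2-SVP in the gas phase lies 3.4 kcal/mol over the calculated value.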